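The groups on the reacting atoms can be read straight from the drawing of `c1ccc([N+:8](=[CH2:1])[O-:9])cc1.Fc1cc(F)cc([C:4]#[CH:6])c1>>Fc1cc(F)cc([C:4]2=[CH:6][CH2:1][N:8](c3ccccc3)[O:9]2)c1`.

On the left, C1 is a bare methylene carbon, double-bonded to N8. N8 carries a phenyl ring and O9, and O9 bears the formal negative charge. In the partner, C6 carries only its hydrogen, and C4 carries a ring with two fluorines, each meta to the point of attachment.

What does the drawing say must happen? The step drawn here, read from left to right, is a 1,3-dipolar cycloaddition of a nitrone to an alkyne. Two bonds form, C1-C6 and O9-C4, so a ring of five atoms closes: C4, C6, C1, N8 and O9. C1-N8 drops to a single bond, and C4-C6 drops from a triple to a double bond.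

How high should the barrier be? The forecaster reasoned that an aryl alkyne would be only moderately activated. It judged that the two fluorines would lower the alkyne orbital energies slightly. It argued that the phenyl ring on N8 would delocalize charge and raise the barrier somewhat. The forecaster thought the bare methylene carbon and a good regiochemical match would help.

And how much energy should the step release? The forecaster reasoned that two pi bonds, one of the triple bond and one of the nitrone, would become two sigma bonds. It expected a strongly exothermic step.

Now the barrier itself. Unless something else is named, barriers are counted from the separated molecules and given in electronic energy, in the gas phase, at ωB97M-V/def2-TZVP//B3LYP-D3(BJ)/def2-SVP. The calculation gives a barrier of 8.6 kcal/mol in electronic energy above the separated molecules at ωB97M-V/def2-TZVP//B3LYP-D3(BJ)/def2-SVP in the gas phase. The blind forecast of 16.0 kcal/mol for the barrier in electronic energy above the separated molecules at ωB97M-V/def2-TZVP//B3LYP-D3(BJ)/def2-SVP in the gas phase was 7.4 kcal/mol too high.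

What happens to that number with the kind of energy? Zero-point energy gives a barrier of 9.4 kcal/mol in electronic energy with zero-point energy above the separated molecules at ωB97M-V/def2-TZVP//B3LYP-D3(BJ)/def2-SVP in the gas phase. The enthalpy of activation is the difference in enthalpy between the saddle point and the separated molecules. Here the step shows a barrier of 9.2 kcal/mol in enthalpy above the separated molecules at ωB97M-V/def2-TZVP//B3LYP-D3(BJ)/def2-SVP in the gas phase. Free energy opens with a barrier of 21.1 kcal/mol in free energy (harmonic, 1 atm) above the separated molecules at ωB97M-V/def2-TZVP//B3LYP-D3(BJ)/def2-SVP in the gas phase. The handling of the low modes brings a barrier of 22.9 kcal/mol in free energy (low modes after Grimme, 1 atm) above the separated molecules at ωB97M-V/def2-TZVP//B3LYP-D3(BJ)/def2-SVP in the gas phase. The standard state then brings a barrier of 19.2 kcal/mol in free energy (harmonic, 1 M) above the separated molecules at ωB97M-V/def2-TZVP//B3LYP-D3(BJ)/def2-SVP in the gas phase. With both choices made, the step has a barrier of 21.0 kcal/mol in free energy (low modes after Grimme, 1 M) above the separated molecules at ωB97M-V/def2-TZVP//B3LYP-D3(BJ)/def2-SVP in the gas phase.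

What do other levels give on the same geometries? The barrier in electronic energy above the separated molecules in the gas phase, always with the saddle point and the minima on both sides as optimised at B3LYP-D3(BJ)/def2-SVP, comes to 2.9 kcal/mol at B3LYP-D3(BJ)/def2-SVP, 8.2 kcal/mol at M06-2X/6-311+G(d,p), 5.1 kcal/mol at PBE0-D3(BJ)/def2-TZVP, 6.2 kcal/mol at ωB97X-D/def2-SVP and 8.6 kcal/mol at ωB97M-V/def2-TZVP. Set beside the level of the geometry, from B3LYP-D3(BJ)/def2-SVP to PBE0-D3(BJ)/def2-TZVP//B3LYP-D3(BJ)/def2-SVP the barrier, counted from the separated molecules, rises by 2.2 kcal/mol; both barriers are in electronic energy in the gas phase. Next, from B3LYP-D3(BJ)/def2-SVP to ωB97X-D/def2-SVP//B3LYP-D3(BJ)/def2-SVP the barrier, counted from the separated molecules, rises by 3.3 kcal/mol; both barriers are in electronic energy in the gas phase. Then, from B3LYP-D3(BJ)/def2-SVP to M06-2X/6-311+G(d,p)//B3LYP-D3(BJ)/def2-SVP the barrier, counted from the separated molecules, rises by 5.3 kcal/mol; both barriers are in electronic energy in the gas phase.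

Continuum solvent models come last. Going from the gas phase to a conductor-like polarizable continuum model of toluene at B3LYP-D3(BJ)/def2-SVP, in electronic energy, raises the barrier, counted from the separated molecules, by 1.2 kcal/mol. Next, going from the gas phase to the SMD (solvation model based on density) continuum model of toluene at B3LYP-D3(BJ)/def2-SVP, in electronic energy, raises the barrier, counted from the separated molecules, by 1.1 kcal/mol. Then, going from the gas phase to a conductor-like polarizable continuum model of acetonitrile at B3LYP-D3(BJ)/def2-SVP, in electronic energy, raises the barrier, counted from the separated molecules, by 2.1 kcal/mol. Finally, going from the gas phase to the SMD (solvation model based on density) continuum model of acetonitrile at B3LYP-D3(BJ)/def2-SVP, in electronic energy, raises the barrier, counted from the separated molecules, by 1.3 kcal/mol.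

Where does the step lead? The path ends with a reaction energy of -47.5 kcal/mol in electronic energy between the minima at the two ends of the path at ωB97M-V/def2-TZVP//B3LYP-D3(BJ)/def2-SVP in the gas phase. The geometry's own level shows a reaction energy of -45.7 kcal/mol in electronic energy between the minima at the two ends of the path at B3LYP-D3(BJ)/def2-SVP in the gas phase. The separate molecules give a reaction energy of -55.0 kcal/mol in electronic energy between the separate, relaxed molecules of the two sides at ωB97M-V/def2-TZVP//B3LYP-D3(BJ)/def2-SVP in the gas phase. The blind forecast of -40.0 kcal/mol for the reaction energy in electronic energy between the separate, relaxed molecules of the two sides at ωB97M-V/def2-TZVP//B3LYP-D3(BJ)/def2-SVP in the gas phase was 15.0 kcal/mol too high.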